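`Clc1ccc([C:4]#[N+:2][S-:7])cc1.c1coc([C:9]#[CH:6])c1>>Clc1ccc(-[c:4]2[n:2][s:7][cH:6][c:9]2-c2ccco2)cc1`

`Clc1ccc([C:4]#[N+:2][S-:7])cc1.C[C:9]#[CH:6]>>C[c:9]1[c:4](-c2ccc(Cl)cc2)[n:2][s:7][cH:6]1`

The pair shown is made of two reactions of a single class: each time, from left to right as drawn, a 1,3-dipolar cycloaddition of a nitrile sulfide to an alkyne.

Same in both the 2-furyl member and the methyl member: the left-hand side holds two molecules, and one of them is the identical nitrile sulfide. Its para-chlorophenyl ring sits on C4, C4 is triple-bonded to N2, and N2 carries S7, with a formal plus charge on N2 and a formal minus charge on S7. The other molecule is a terminal alkyne, with C9 triple-bonded to C6 and a hydrogen on C6. The right-hand side of each reaction is one molecule, built on a five-membered isothiazole ring. Ring atoms in order: C4, N2, S7, C6, C9, and back to C4. Two bonds form, and they are the new ones on the right: C4-C9 and S7-C6. C4-N2 and C9-C6, triple on the left, are ring bonds of the isothiazole on the right. The formal charges on N2 and S7 are gone too. The one group that changes from member to member sits on C9: a 2-furyl group, joined through the furan carbon next to the ring oxygen, in the 2-furyl member, and a methyl group in the methyl member. It stands directly on an atom whose bonds change, on both sides: on the alkyne carbon at the left, and on the ring carbon between C4 and C6 at the right.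

Lower means more negative or less positive, and a lower member is named only where the two differ by more than 1.0 kcal/mol; reactants and products keep their gas-phase structures, and the solvent model is applied to these in a single-point calculation; either member's reaction energy is a difference between the separate, relaxed molecules of the two sides: right-hand side less left-hand side; the four reaction energies are electronic energies, computed at B3LYP-D3(BJ)/def2-SVP.

For the reaction energy in the gas phase the calculation returns -79.4 kcal/mol for the 2-furyl member and -77.2 kcal/mol for the methyl member: the 2-furyl member is lower in reaction energy by 2.2 kcal/mol.

The reaction energies in a conductor-like polarizable continuum model of acetonitrile are -75.6 kcal/mol (the 2-furyl member) and -73.9 kcal/mol (the methyl member); the two differ by 1.7 kcal/mol, with the 2-furyl member the lower.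

On paper, the methyl member's reaction forwards and the 2-furyl member's backwards add up to an exchange, whose energy is the methyl member's reaction energy less the 2-furyl member's.

Between the gas phase and the conductor-like model of acetonitrile the shifts in reaction energy are +3.8 kcal/mol for the 2-furyl member, +3.3 kcal/mol for the methyl member; that takes the difference from +2.2 kcal/mol to +1.7 kcal/mol: a change of 0.5 kcal/mol.

From 325 reactions of this class 434 pairs were formed and counted: one reaction energy shifts by 3.4 kcal/mol and a pair's difference by 0.4 kcal/mol (median sizes); in eight pairs out of ten the difference changes by 0.9 kcal/mol at most; for the 229 pairs that can be ranked in the gas phase, the ranking in the conductor-like model of acetonitrile is the same in 196, reversed in 6 and too close to call in 27; this pair is one of the pairs counted for the class.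

If a pair is a new one of this class, no correction is applied: the difference in the gas phase is taken over in the conductor-like model of acetonitrile, and eight times out of ten that misses by 0.9 kcal/mol or less; the lower member stays the lower in 196 of 229 pairs that can be ranked; one reaction energy alone shifts by 3.4 kcal/mol in the median, at least double the 0.4 kcal/mol of a difference; what is measured is the change of medium, not the error of the continuum model.

In this pair the difference changes by 0.5 kcal/mol, within the rule's 0.9 kcal/mol; the ranking is the same both times: the 2-furyl member lies lower in the gas phase and in the conductor-like model of acetonitrile.

How often such an estimate holds was counted on some computed cases of the class; for further cases it may hold less often.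

On the same geometries the more reliable ωB97M-V/def2-TZVP gives gas-phase reaction energies of -87.4 kcal/mol for the 2-furyl member and -84.4 kcal/mol for the methyl member.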